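A: Start with what is drawn. The reactant is `CC(C)(O)NC(=O)O`, with labels `C[C:8](C)([OH:3])[NH:2][C:4](=O)O`. C8 carries two methyl groups, the hydroxyl oxygen O3 and the nitrogen N2. N2 bears one hydrogen and is bonded to C4. C4 carries a carbonyl oxygen and a hydroxyl group of its own.

B: And the products?

A: They are `C[C:8](C)=[NH:2]` and `O=[C:4](O)[OH:3]`. O3 leaves C8 and ends on C4, so C4-O3 forms. N2-C4 breaks and C8-O3 breaks. C8-N2 rises to a double bond. The reacting atoms C8, O3, C4 and N2 form a ring of four atoms at the transition state.

B: What would one expect from that alone?

A: The forecaster reasoned that C4 is an acyl carbon that should accept the oxygen readily. It therefore expected the new bond to O3 to open the sequence. The forecaster thought that the nitrogen would let go of C4 only once a tetrahedral centre had built up there. It expected the path to run in two stages on these grounds. The forecaster pictured the transition state as lying midway. For the height, it reasoned that a small ring and an oxygen shift lacking any proton relay should be costly.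

B: Conventions, then, so the values can be read.

A: For the energies, unless something else is named, an energy here is an electronic energy at B3LYP-D3(BJ)/def2-SVP in the gas phase, and a barrier is counted from the minimum at the reactant end of the path. For the bonds, by bond order is meant the Wiberg bond order in the IAO basis, by charge the IAO charge.

B: Where do the three bonds around O3 and C4 stand near the start of the stretch?

A: The calculation gives a point there: at 24% of the stretch of the path in which the bonds change the electronic energy at B3LYP-D3(BJ)/def2-SVP in the gas phase is 28.0 kcal/mol above the minimum at the reactant end of the path, with C4-O3 at 2.12 Å (bond order 0.08), N2-C4 at 1.43 Å (1.00), C8-O3 at 1.55 Å (0.86).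

B: Now the top. Where does it lie on the stretch?

A: According to the calculation, the transition state lies at 56% of the stretch of the path in which the bonds change. On the position, the blind forecast that the transition state would be central holds: judged by how far the bond changes have come, the transition state is central.

B: And how high is it?

A: The calculation gives a barrier of 64.8 kcal/mol in electronic energy above the minimum at the reactant end of the path at B3LYP-D3(BJ)/def2-SVP in the gas phase. On the same geometries it gives a barrier of 64.9 kcal/mol in electronic energy above the minimum at the reactant end of the path at ωB97M-V/def2-TZVP//B3LYP-D3(BJ)/def2-SVP in the gas phase.

B: How does that stand against the estimate?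

A: On the height, the blind forecast of 36.0 kcal/mol for the barrier in electronic energy above the minimum at the reactant end of the path at B3LYP-D3(BJ)/def2-SVP in the gas phase came out 28.8 kcal/mol too low.

B: Next the sequence. Which of the two breaking bonds goes when?

A: The calculation finds that along the path C8-O3 changes before N2-C4. In detail, C8-O3 is half changed at 48% of the stretch of the path in which the bonds change, and N2-C4 is half changed at 65% of that stretch.

B: And the forming bond?

A: For that one, C4-O3 is half changed at 54% of that stretch. By this measure C8-O3 changes first, so the guess that the new bond would open the sequence does not hold. On the sequence, the blind forecast that C4-O3 would change before N2-C4 along the path has the numbers leaning in its favour: they put C4-O3 ahead of N2-C4, though not by enough on every measure for a firm call.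

B: Is there a separate second phase on the way?

A: On the shape of the path, the forecast that the path would run in two stages does not hold: the path runs in one stage.

B: Then look at the product end. What remains between N2 and C4, and between C8 and O3?

A: The calculation gives this end of the stretch as follows: at 99% of the stretch of the path in which the bonds change the electronic energy at B3LYP-D3(BJ)/def2-SVP in the gas phase is 35.4 kcal/mol above the minimum at the reactant end of the path, with C4-O3 at 1.37 Å (bond order 0.99), N2-C4 at 2.19 Å (0.11), C8-O3 at 2.54 Å (0.01).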